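Methyl groups sit on both reacting atoms of the imine in `[CH3:9][OH:8].C/[CH:3]=[N:6]/C>>[CH2:9]=[O:8].C[CH2:3][NH:6]C`: one on C3, beside a single hydrogen, and one on N6. The alcohol `[CH3:9][OH:8]` carries only hydrogens: three on C9, H9 among them, and one on O8, which is H8. The imine as a plain structure is `C/C=N/C`.

The step drawn here, read from left to right, is an uncatalysed transfer of two hydrogens from an alcohol to an imine.

Which bonds of the alcohol break? There are two. H9-C9 breaks at the carbon, and O8-H8 breaks at the oxygen. The two hydrogens lost come from neighbouring atoms, C9 and O8, which are bonded to each other.

Where do these hydrogens end up? They end up on the two atoms of the imine double bond. H9 goes to the carbon, where the new bond H9-C3 forms. H8 goes to the nitrogen, where the new bond H8-N6 forms. Each hydrogen therefore ends on an atom of the same element type or the neighbouring one: carbon to carbon for H9, oxygen to nitrogen for H8.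

What happens to the bonds between the heavy atoms? C9-O8 rises to a double bond, and C3-N6 drops to a single bond. The methyl groups on C3 and N6 keep their places, and no bond joins the alcohol's carbon or oxygen to any atom of the imine, so two molecules enter and two leave.

What is new on the right? C9 bears two hydrogens and a double bond to O8, which makes formaldehyde, `[CH2:9]=[O:8]`. C3 bears its methyl group and a second hydrogen, and N6 bears its methyl group and the former H8, which makes the secondary amine `CCNC`.

B3LYP-D3(BJ)/def2-SVP for energies, geometries and harmonic frequencies alike, ideal gases at 298.15 K and 1 atm each; in this class two molecules meet at the saddle point, and barriers count from the separated molecules. A Gibbs free energy of activation adds to the electronic barrier the changes in zero-point energy, thermal enthalpy and, times minus the temperature, entropy. This reaction's barrier: 19.9 kcal/mol in electronic energy, 30.5 kcal/mol in free energy; the correction is +10.6 kcal/mol. Two molecules become one unit at the saddle point, so free motion turns into vibration: the entropy term alone comes to +12.8 kcal/mol. 76 reactions counted for the class: a median correction of +10.6 kcal/mol, four in five between +10.0 kcal/mol and +12.3 kcal/mol; here it lies inside that range. For a further reaction of the class: its electronic barrier plus 10.6 kcal/mol, margin 1.7 kcal/mol: enough in at least four of five counted reactions. 19.9 kcal/mol plus 10.6 kcal/mol makes 30.5 kcal/mol; computed: 30.5 kcal/mol; the gap, 0.0 kcal/mol, lies inside the margin. This step's electronic barrier is better taken from ωB97M-V/def2-TZVP, which on the same geometries gives 30.3 kcal/mol.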